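The ring of `CCOc1cccc[n:5]1` holds six atoms, one nitrogen and five carbons. Its nitrogen is N5, as `CCOc1cccc[n:5]1` marks it, and the ring carbon next to N5 bears the ethoxy group. The other molecule, `C#C[CH2:8][Br:3]`, has a methylene carbon, C8, that carries Br3 on one side and the alkyne on the other.

The step as drawn is `CCOc1cccc[n:5]1.C#C[CH2:8][Br:3]>>C#C[CH2:8][n+:5]1ccccc1OCC.[Br-:3]`. The step drawn here, read from left to right, is a Menshutkin-type alkylation of an azine at nitrogen by an alkyl halide. One bond forms, N5-C8, and one breaks, C8-Br3. The nitrogen ends with a formal positive charge, Br3 ends as a bromide ion, and C8 then links the ring to the alkyne.

How high is the saddle point between these two ends, and is there one answer? Three things stay open: where the count starts, which level supplies the energy, and what the medium does to it. Barriers are counted from the separated molecules; unless something else is named they are given in electronic energy, in a conductor-like polarizable continuum model of acetonitrile, at ωB97M-V/def2-TZVP//B3LYP-D3(BJ)/ma-def2-SVP (with p functions on hydrogen); the geometries were optimised in that medium too. The step has an 18.6 kcal/mol barrier in electronic energy above the separated molecules at ωB97M-V/def2-TZVP//B3LYP-D3(BJ)/ma-def2-SVP (with p functions on hydrogen) in a conductor-like polarizable continuum model of acetonitrile.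

Is the count bound to the separated molecules? The two molecules also form a complex at the reactant end of the path, and that minimum is a starting point of its own. From it the calculation finds a 20.8 kcal/mol barrier in electronic energy above the complex of the two partners at ωB97M-V/def2-TZVP//B3LYP-D3(BJ)/ma-def2-SVP (with p functions on hydrogen) in a conductor-like polarizable continuum model of acetonitrile.

How far apart do the two zeros lie? Counted from the complex of the two partners the barrier in electronic energy at B3LYP-D3(BJ)/ma-def2-SVP (with p functions on hydrogen) in a conductor-like polarizable continuum model of acetonitrile is 3.1 kcal/mol higher than counted from the separated molecules. One caution: in a basis of this size each partner borrows the other's basis functions once the two are close, which lowers the complex and the transition state by a few kcal/mol against the separated molecules (basis-set superposition).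

What happens to the number when the functional and the basis set change while the structures stay fixed? With the saddle point and the minima on both sides kept as optimised at B3LYP-D3(BJ)/ma-def2-SVP (with p functions on hydrogen), the barrier in electronic energy above the separated molecules in a conductor-like polarizable continuum model of acetonitrile comes to 11.0 kcal/mol at B3LYP-D3(BJ)/ma-def2-SVP (with p functions on hydrogen), 12.1 kcal/mol at B3LYP-D3(BJ)/def2-TZVP, 19.2 kcal/mol at M06-2X/def2-TZVP and 18.6 kcal/mol at ωB97M-V/def2-TZVP.

What part does the medium play in the height of the saddle point? The comparison runs on one set of geometries throughout. Taken in turn, going from the gas phase to a conductor-like polarizable continuum model of dichloromethane at B3LYP-D3(BJ)/ma-def2-SVP (with p functions on hydrogen), both on the geometries optimised in a conductor-like polarizable continuum model of acetonitrile, in electronic energy, lowers the barrier, counted from the separated molecules, by 7.5 kcal/mol. For the second medium, going from the gas phase to a conductor-like polarizable continuum model of acetonitrile at B3LYP-D3(BJ)/ma-def2-SVP (with p functions on hydrogen), both on the geometries optimised in a conductor-like polarizable continuum model of acetonitrile, in electronic energy, lowers the barrier, counted from the separated molecules, by 8.5 kcal/mol. For the third, going from the gas phase to a conductor-like polarizable continuum model of water at B3LYP-D3(BJ)/ma-def2-SVP (with p functions on hydrogen), both on the geometries optimised in a conductor-like polarizable continuum model of acetonitrile, in electronic energy, lowers the barrier, counted from the separated molecules, by 8.7 kcal/mol.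

Where does the step lead? The path ends with a -20.2 kcal/mol reaction energy in electronic energy between the minima at the two ends of the path at B3LYP-D3(BJ)/ma-def2-SVP (with p functions on hydrogen) in a conductor-like polarizable continuum model of acetonitrile. The calculation has a -17.4 kcal/mol reaction energy in electronic energy between the minima at the two ends of the path at ωB97M-V/def2-TZVP//B3LYP-D3(BJ)/ma-def2-SVP (with p functions on hydrogen) in a conductor-like polarizable continuum model of acetonitrile.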